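The ring of atoms in which the bonds change can be traced in this drawing: `CO[B:7](OC)[CH2:6][C:2]#[CH:9].FC(F)(F)[CH:1]=[O:8]>>CO[B:7](OC)[O:8][C@H:1](C(F)(F)F)[CH:9]=[C:2]=[CH2:6]`. As drawn, from left to right, this step is a propargylboration of an aldehyde, in which the far end of the triple bond takes the carbonyl carbon over a ring of six. The ring runs through C1, O8, B7, C6, C2 and C9. Two molecules stand on the left. One is `[CH:9]#[C:2][CH2:6][B:7](OC)OC`, a dimethyl boronate ester: its boron, B7, bears two methoxy groups and is tied to C6, the methylene carbon of a propargyl group. C2 and C9 are the carbons of the triple bond, and C9 is the terminal one, with a hydrogen on it. The other molecule is `[O:8]=[CH:1]C(F)(F)F`, trifluoroacetaldehyde, with C1 as its carbonyl carbon, O8 as its carbonyl oxygen and a trifluoromethyl group on C1. One molecule stands on the right: `[CH2:6]=[C:2]=[CH:9][C@H:1]([O:8][B:7](OC)OC)C(F)(F)F`, a borate ester. Two bonds are new on this side: C9-C1 joins carbon to carbon, and B7-O8 joins boron to oxygen. C6-B7 is gone. O8-C1 drops to a single bond. C2-C6 rises to a double bond. C9-C2, a triple bond on the left, is a double bond on the right. C9, C2 and C6 make up an allene, with C6 as its methylene end. C1 is a stereocentre in the product, drawn as one of its two mirror forms. The class is one in which two molecules become one; for both reaction energies the reactant side's energy is taken off the product side's: a difference between the separate, relaxed molecules of the two sides; the level is B3LYP-D3(BJ)/def2-SVP in the gas phase, for geometries and harmonic frequencies too; free energies are for ideal gases at 298.15 K, each species at 1 atm. This step's reaction energy is -57.4 kcal/mol in electronic energy and -41.9 kcal/mol in free energy: a correction of +15.5 kcal/mol. The entropy term alone comes to +12.8 kcal/mol: the product is one molecule where two moved and turned freely, and that motion is now vibration; the rest of the correction, +2.7 kcal/mol, is zero-point energy and thermal enthalpy. Across all classes, over 22,021 computed steps in which two molecules become one (none larger than 28 non-hydrogen atoms), around a median of +18.1 kcal/mol, four in five of the corrections lie from +16.1 kcal/mol to +19.7 kcal/mol; for a similar step of a class not counted here: add 18.1 kcal/mol to its electronic reaction energy; margin 2.0 kcal/mol. That count is mostly of cycloadditions, though, and a whole class of any kind can lie outside its margin, often at about 15 kcal/mol. Narrowed to this class (34 counted steps) the median correction is +15.9 kcal/mol and four in five fall between +14.8 kcal/mol and +16.7 kcal/mol; the step told here stands inside that range. With the class known, add 15.9 kcal/mol to a further step's electronic reaction energy to get the one in free energy, with a margin of 1.1 kcal/mol (how far that range reaches from its median); a margin here is on the correction alone, not on the reaction energy's own accuracy. For this step the count of molecules alone leads to -39.3 kcal/mol, the calculation to -41.9 kcal/mol: a gap of 2.6 kcal/mol, outside the count's margin of 2.0 kcal/mol. With the class known, -57.4 kcal/mol plus 15.9 kcal/mol comes to -41.5 kcal/mol, which leaves 0.4 kcal/mol to the computed -41.9 kcal/mol, inside the class's margin of 1.1 kcal/mol; of the two the class's rule lands nearer.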